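What kind of step is `Cc1ccc(/[CH:9]=[S+:4]/[O-:8])cc1.FC(F)(F)[C:3]#[CH:5]>>Cc1ccc([C@H:9]2[S:4][O:8][CH:5]=[C:3]2C(F)(F)F)cc1`?

The step drawn here, read from left to right, is a 1,3-dipolar cycloaddition of a sulfine (a thiocarbonyl oxide) to an alkyne.

Start at the reactant end of the path, where every bond still stands as drawn on the left. There C9 carries a hydrogen and a benzene ring, and that ring has a methyl group para to C9. A double bond joins C9 to S4. S4 carries the positive formal charge and is bonded to O8, which carries the negative one. In the other molecule a triple bond joins C3 to C5. C3 carries the trifluoromethyl group, and C5 carries a hydrogen.

Two bonds form, C9-C3 and O8-C5. On the right of the arrow, C9-S4 drops to a single bond and C3-C5 drops to a double bond. The drawn product has a ring of five atoms. It runs from C9 through S4, O8, C5 and C3 and back to C9. S4 stays bonded to both C9 and O8, the trifluoromethyl group stays on C3, and the hydrogen stays on C5.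

To follow the path you need two conventions. For the energies, the level is B3LYP-D3(BJ)/def2-SVP in the gas phase and the energies are given in electronic energy, unless something else is named; a barrier is counted from the complex of the two partners. For the bonds, the bond orders are of Wiberg's kind, in the IAO basis and the charges are IAO charges.

Now take the two pairs of atoms that the new bonds join, C9 with C3 and O8 with C5, and see where they stand. At 3% of the stretch of the path in which the bonds change the electronic energy at B3LYP-D3(BJ)/def2-SVP in the gas phase is 6.5 kcal/mol above the complex of the two partners, with C9-C3 at 2.70 Å (bond order 0.06), O8-C5 at 2.41 Å (0.09).

Where does the transition state lie? The transition state lies at 37% of the stretch of the path in which the bonds change.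

How far have the two forming bonds come there? The two forming bonds have made 28% of their change in bond order at the transition state, on average: by that measure (under 40% early, over 60% late) it is early; where it lies on the way, in per cent of the stretch, is another measure.

And how high is the transition state? The calculation finds a barrier in electronic energy above the complex of the two partners at B3LYP-D3(BJ)/def2-SVP in the gas phase that comes to 13.1 kcal/mol. Beside it stands a barrier in electronic energy above the complex of the two partners at ωB97M-V/def2-TZVP//B3LYP-D3(BJ)/def2-SVP in the gas phase that comes to 20.1 kcal/mol.

The path has a single stage.

Now look again at C9-C3 and O8-C5, the two new bonds, and read their lengths and bond orders. At 97% of the stretch of the path in which the bonds change the electronic energy at B3LYP-D3(BJ)/def2-SVP in the gas phase is 41.4 kcal/mol below the complex of the two partners, with C9-C3 at 1.66 Å (bond order 0.92), O8-C5 at 1.38 Å (1.08). At 97% of that stretch the path is not yet at its end: the energy there lies 19.5 kcal/mol above the minimum at the product end of the path. The step comes with a -60.9 kcal/mol reaction energy in electronic energy between the minima at the two ends of the path at B3LYP-D3(BJ)/def2-SVP in the gas phase. Oxidised sulfur needs a larger basis than def2-SVP. With the geometries unchanged, a better level, ωB97M-V/def2-TZVP, gives this step a reaction energy of -53.3 kcal/mol.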